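The step `C[C:1](C)([OH:3])[CH2:2][N:5](N)N>>C[C:1](C)([N:5](N)N)[CH2:2][OH:3]` is drawn with two methyl groups and the hydroxyl oxygen O3 on C1, and with N5, a nitrogen bearing two amino groups, on the neighbouring methylene carbon C2. The class of this step gathers steps that start from one molecule, drawn from two public data sets and recomputed alike, in each of which, as here, a carbon-nitrogen bond forms, a carbon-oxygen bond forms, a carbon-nitrogen bond breaks and a carbon-oxygen bond breaks. Membership goes by the changing bonds and by which of them share an atom, not by what else the molecule bears; the largest member has 10 non-hydrogen atoms. The reactant `C[C:1](C)([OH:3])[CH2:2][N:5](N)N` is a tertiary alcohol: C1 carries no hydrogen, C2 carries two, and O3 carries one. The three nitrogens form a chain with N5 at its centre, and the carbon substituent stands on that central atom, which carries no hydrogen, while each terminal nitrogen carries two. Four bonds change, all among the labelled atoms C1, C2, O3 and N5. C1-O3 breaks and C2-N5 breaks, while C1-N5 forms and C2-O3 forms. At the saddle point these four reacting atoms form a ring of four atoms. What is new in the product `C[C:1](C)([CH2:2][OH:3])[N:5](N)N` is the two new bonds: O3 on the methylene carbon makes a primary alcohol, and N5 now stands on C1, a carbon bearing no hydrogen, beside the two methyl groups. Counted from the minimum at the reactant end of the path: electronic energies, gas phase, geometries from B3LYP-D3(BJ)/def2-SVP throughout. At B3LYP/def2-SVP this step's barrier is 89.2 kcal/mol, at B3LYP-D3(BJ)/def2-SVP 88.6 kcal/mol: a move by -0.6 kcal/mol. That move has a median of -0.2 kcal/mol in its class (107 steps computed alike) and runs from -0.8 kcal/mol to +0.3 kcal/mol in eight of ten: this step lies inside that span. A small median move, -0.2 kcal/mol: the allowance is what to mind; the barrier at B3LYP-D3(BJ)/def2-SVP of a next step computed alike is estimated by its barrier at B3LYP/def2-SVP with the class's median added, give or take 0.6 kcal/mol: it held in eight of ten or more of these steps. With nothing added this step's barriers at B3LYP/def2-SVP and at B3LYP-D3(BJ)/def2-SVP lie 0.6 kcal/mol apart; once the median is added the distance is 0.4 kcal/mol (the sum: 89.0 kcal/mol): within the allowance. This step is itself among the 107 steps counted.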